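`N#C[C:2]1(C#N)[CH2:9][N:4]1c1ccccc1Cl`

I start from the bonds, C2-C9 and N4-C9, in `N#C[C:2]1(C#N)[CH2:9][N:4]1c1ccccc1Cl>>N#C[C-:2](C#N)[N+:4](c1ccccc1Cl)=[CH2:9]`. C2-C9 breaks. N4-C9 rises to a double bond. That is the whole list of changes, and no new bond forms between atoms that were apart.

I read the left side. The reactant holds a three-membered ring. Its members are C2, C9 and N4. C2 carries two cyano groups. C9 is a methylene end. N4 carries a phenyl ring with chlorine on the carbon next to the point of attachment.

Now the right side. The ring is gone. C2 still carries both cyano groups and is drawn with a negative charge. N4 is drawn with a positive charge and stays bonded to C2 and to its aryl ring. C9 is now a terminal methylene, held to N4 alone. The two formal charges cancel, so the species stays neutral. The step drawn here, read from left to right, is a ring opening of an aziridine to an azomethine ylide.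

The structures tell me what moves. They leave the energy open. How high is the saddle point between these two minima? Does that height stay put when I change the method on the same geometries? What does a continuum solvent do to it? And where does the step end, relative to its start? I take these in turn.

I need one convention before any number. Barriers are counted from the reactant at its lowest located minimum; unless something else is named they are given in electronic energy, in the gas phase, at ωB97M-V/def2-TZVP//B3LYP-D3(BJ)/def2-SVP. On that footing the calculation arrives at a barrier in electronic energy above the reactant at its lowest located minimum at ωB97M-V/def2-TZVP//B3LYP-D3(BJ)/def2-SVP in the gas phase that comes to 34.7 kcal/mol.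

Next question, the method. I hold the structures fixed and swap only what computes the energy. With the saddle point and the minima on both sides kept as optimised at B3LYP-D3(BJ)/def2-SVP, the barrier in electronic energy above the reactant at its lowest located minimum in the gas phase comes to 26.4 kcal/mol at B3LYP-D3(BJ)/def2-SVP, 30.1 kcal/mol at PBE0-D3(BJ)/def2-SVP, 32.8 kcal/mol at ωB97X-D/def2-TZVP and 34.7 kcal/mol at ωB97M-V/def2-TZVP. I measure two of these against the geometry's own level. In electronic energy in the gas phase, the change from B3LYP-D3(BJ)/def2-SVP to PBE0-D3(BJ)/def2-SVP//B3LYP-D3(BJ)/def2-SVP raises the barrier, counted from the reactant at its lowest located minimum, by 3.6 kcal/mol. Next, in electronic energy in the gas phase, the change from B3LYP-D3(BJ)/def2-SVP to ωB97X-D/def2-TZVP//B3LYP-D3(BJ)/def2-SVP raises the barrier, counted from the reactant at its lowest located minimum, by 6.3 kcal/mol.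

The solvent comes now. I have two models for each of two solvents. Going from the gas phase to a conductor-like polarizable continuum model of acetonitrile at B3LYP-D3(BJ)/def2-SVP, in electronic energy, lowers the barrier, counted from the reactant at its lowest located minimum, by 1.5 kcal/mol. Beside it, going from the gas phase to the SMD (solvation model based on density) continuum model of acetonitrile at B3LYP-D3(BJ)/def2-SVP, in electronic energy, lowers the barrier, counted from the reactant at its lowest located minimum, by 1.4 kcal/mol. I turn to the second solvent. Going from the gas phase to a conductor-like polarizable continuum model of toluene at B3LYP-D3(BJ)/def2-SVP, in electronic energy, moves the barrier, counted from the reactant at its lowest located minimum, by 0.8 kcal/mol, which counts as about the same. Beside it, going from the gas phase to the SMD (solvation model based on density) continuum model of toluene at B3LYP-D3(BJ)/def2-SVP, in electronic energy, lowers the barrier, counted from the reactant at its lowest located minimum, by 1.3 kcal/mol.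

Last, the far end of the path. The step shows a -0.9 kcal/mol reaction energy in electronic energy between the minima at the two ends of the path at B3LYP-D3(BJ)/def2-SVP in the gas phase. It ends with a 7.2 kcal/mol reaction energy in electronic energy between the minima at the two ends of the path at ωB97M-V/def2-TZVP//B3LYP-D3(BJ)/def2-SVP in the gas phase.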